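Notes to self on a pair that differs in one group. Start from the drawing: `C[C@H:9]1[C@H]2C[O:7][C@H:6]21>>C[CH2:9][C@H]1C[O+:7]=[C-:6]1` for the methyl member, and `O[C@H:9]1[C@H]2C[O:7][C@H:6]21>>O[CH2:9][C@H]1C[O+:7]=[C-:6]1` for the hydroxy member. The reactant is a three-membered carbon ring joined to a four-membered ring that holds O7. C6 sits next to O7 and carries H6. C9 is the ring carbon that carries the varied group, methyl in `C[C@H:9]1[C@H]2C[O:7][C@@H:6]12` and hydroxy in `O[C@H:9]1[C@H]2C[O:7][C@@H:6]12`. The change sits directly on a reacting atom. In the step C9-C6 breaks, C6-H6 breaks and C9-H6 forms, and the three reacting atoms make a three-membered ring at the saddle point. The product is drawn with a formal negative charge on C6 and a formal positive charge on O7.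

What would one guess from the structures alone? The forecaster pictured the reverse step as an insertion in which the hydrogen would move with hydridic character. The forecaster reasoned that C9 should carry partial positive charge at the saddle point. It reasoned that the lone pairs of a hydroxy group on C9 would feed that centre, and it thought that a methyl group would help only weakly. The forecaster argued that the inductive pull of the oxygen should count for less than this donation. The hydroxy member was therefore expected to get over its barrier more cheaply.

Conventions before any energy: the level is ωB97M-V/def2-TZVP//B3LYP-D3(BJ)/def2-SVP in the gas phase and the energies are given in electronic energy, unless something else is named; a barrier is counted from the minimum at the reactant end of the path. On the order of the two barriers, the forecast that the hydroxy member would have the lower barrier does not hold: the barrier for the hydroxy member, 55.7 kcal/mol, is higher than that for the methyl member, 53.7 kcal/mol. At this level of theory the barrier of the hydroxy member lies 2.0 kcal/mol above that of the methyl member. On the size of the gap, the forecast of 3.0 kcal/mol for the gap by which the hydroxy member would lie below the other came out 5.0 kcal/mol too large.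

Now the two transition states. For charges and bond orders, charges are IAO charges and bond orders are Wiberg bond orders in the IAO basis, at B3LYP-D3(BJ)/def2-SVP. The calculation finds that the transition state is central in both members, and that the two members are about the same in the mean share of their change in bond order that the three forming and breaking bonds have made, the charge on C6, the charge on H6 and the synchronicity, all at the transition state. For where the step ends, this level gives that the reaction energy in electronic energy between the minima at the two ends of the path at ωB97M-V/def2-TZVP//B3LYP-D3(BJ)/def2-SVP in the gas phase for the methyl member, 27.2 kcal/mol, and that for the hydroxy member, 26.7 kcal/mol, are about the same. The group stands on C9. The charge there is the next thing to ask about, and at this level the charge on C9 at the transition state of the hydroxy member, 0.05 e, is more positive than that at the transition state of the methyl member, -0.14 e. By this measure, the forecast that C9 would carry partial positive charge does not hold for the methyl member. What comes with the lower barrier in this pair?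

In this pair the lower barrier at ωB97M-V/def2-TZVP goes with the more negative charge on C9 at the transition state.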